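In `CC(C)[C:4](=[S:8])[O:2][c:1]1ccccc1>>CC(C)[C:4]([S:8][c:1]1ccccc1)=[O:2]`, the bond C1-S8 has to form and the bond C1-O2 has to break. The step drawn here, read from left to right, is a 1,3 shift of an aryl group from oxygen to sulfur in O-aryl thiono compounds. The reactant, `CC(C)[C:4](=[S:8])[O:2][c:1]1ccccc1`, is built around C4, a carbon with three neighbours: the branching carbon of an isopropyl group, O2 and S8. S8 is terminal, drawn with a double bond to C4, and bears no other atom. O2 is the bridging atom, joined by single bonds to C4 and to C1. C1 is a ring carbon of an unsubstituted phenyl group, and its two other neighbours are ring carbons as well. O2 and S8 are both attached to C4, and the two have no bond to each other. The atoms S8, C4, O2 and C1 form an open chain in the reactant. The product, `CC(C)[C:4](=[O:2])[S:8][c:1]1ccccc1`, has S8 as the new bridge between C4 and C1, and O2 is the terminal atom on C4. The bond C4-S8 drops to a single bond, and the bond O2-C4 rises to a double bond. Barriers from the reactant at its lowest located minimum, in electronic energy, in the gas phase, on geometries optimised at B3LYP-D3(BJ)/def2-SVP. This step's barrier reads 41.7 kcal/mol at B3LYP-D3(BJ)/def2-SVP and 39.4 kcal/mol at B3LYP-D3(BJ)/def2-TZVP, a move by -2.3 kcal/mol. The median move among 253 steps of its class computed alike is -2.3 kcal/mol; between -2.5 kcal/mol and -1.9 kcal/mol fall eight of ten moves: this step lies inside that span. The class's median added to the barrier at B3LYP-D3(BJ)/def2-SVP estimates the barrier at B3LYP-D3(BJ)/def2-TZVP for a next step computed alike, 0.4 kcal/mol being the allowance: it held in eight of ten or more of these steps. Taken as it is, this step's barrier at B3LYP-D3(BJ)/def2-SVP misses the one at B3LYP-D3(BJ)/def2-TZVP by 2.3 kcal/mol; once the median is added the distance is 0.0 kcal/mol (the sum: 39.4 kcal/mol): within the allowance. This step does not belong to the 253 steps counted.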